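Methyl member: `O=C1CC[N+:7](=[CH2:2])[N-:3]1.C[CH:6]=[CH2:9]>>C[C@@H:6]1[N:3]2C(=O)CC[N:7]2[CH2:2][CH2:9]1`. Formyl member: `O=C1CC[N+:7](=[CH2:2])[N-:3]1.O=C[CH:6]=[CH2:9]>>O=C[C@@H:6]1[N:3]2C(=O)CC[N:7]2[CH2:2][CH2:9]1`. One class holds both reactions shown: taken from left to right as drawn, either one is a 1,3-dipolar cycloaddition of an azomethine imine to an alkene.

One change separates the two: the group on C6 is a methyl group in the methyl member and a formyl group in the formyl member. Left-hand side of each reaction: two molecules, the azomethine imine, a five-membered ring with two neighbouring nitrogens and a carbonyl group, and an alkene. In the azomethine imine, C2 is the methylene carbon, double-bonded to the positively charged N7, and N3 is the negatively charged ring nitrogen bonded to N7. In the alkene, C9 is the terminal methylene carbon, double-bonded to C6. Right-hand side: one neutral bicycle, two five-membered rings sharing a nitrogen-nitrogen bond. Same bond changes in both members. Two bonds are new on the right: C2-C9 forms and N3-C6 forms. C2-N7 drops to a single bond, and C9-C6 drops to a single bond. No pair of atoms bonded on the left ends up unbonded on the right. The new ring runs N3, C6, C9, C2, N7, and the formal charges on N3 and N7 are gone. The changed group sits on an alkene carbon on the left and on a ring carbon bonded to N3 on the right. C6 is an atom whose bonds change, and the group stands directly on it.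

Two reaction energies within 1.0 kcal/mol of each other are too close to call; otherwise the more negative one is named as the lower; for both members the reaction energy is taken between the separate, relaxed molecules of the two sides, right-hand side less left-hand side; reactants and products keep the structures optimised at B3LYP-D3(BJ)/def2-SVP, where their harmonic frequencies are computed as well; only the kind of energy changes; level and medium stay B3LYP-D3(BJ)/def2-SVP and the gas phase; zero-point correction means adding, for each molecule, the energy that its harmonic vibrations keep at absolute zero. The methyl member's reaction energy in electronic energy amounts to -44.6 kcal/mol, the formyl member's to -40.1 kcal/mol; the two differ by 4.5 kcal/mol, with the methyl member the lower. The reaction energies in the zero-point-corrected energy are -39.3 kcal/mol (the methyl member) and -35.3 kcal/mol (the formyl member); the methyl member's reaction energy is the lower of the two, by 4.0 kcal/mol. The difference, the formyl member's reaction energy less the methyl member's, is itself a reaction energy: that of a formal exchange, the formyl member's reaction run forwards and the methyl member's run backwards. As the kind of energy changes, the methyl member's reaction energy shifts by +5.3 kcal/mol, the formyl member's by +4.8 kcal/mol; the difference between the two changes by 0.5 kcal/mol, from +4.5 kcal/mol to +4.0 kcal/mol. The count for this class covers 288 pairs built from 303 reactions: one reaction energy shifts by 4.9 kcal/mol and a pair's difference by 0.2 kcal/mol (median sizes); in eight pairs out of ten the difference changes by 0.5 kcal/mol at most; of 200 pairs with a lower member in electronic energy, that member is still the lower in the zero-point-corrected energy in 184, the other one in none, and the call is too close in 16; the pairs counted for the class include this pair. Looking ahead to the next pair of this class, take the difference in the zero-point-corrected energy to be its value in electronic energy: within 0.5 kcal/mol of that value eight times out of ten; of the 200 ranked pairs the ranking survives in 184; a difference changes by 0.2 kcal/mol in the median, a reaction energy on its own shifts by 4.9 kcal/mol: at least twice as much; agreement between the two settings is counted; the accuracy of the harmonic treatment is a separate matter. Carried over unchanged, this pair's difference would be off by 0.5 kcal/mol, within the 0.5 kcal/mol allowed; and the methyl member keeps the lower reaction energy from electronic energy to the zero-point-corrected energy.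

How often such an estimate holds was counted on some computed cases of the class; for further cases it may hold less often.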